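`C/[N:1]=[N+:9](\C)[N-:7]C(=O)CC#N.C[C:4]#[CH:5]>>C[N:1]1[N:9](C)[N:7](C(=O)CC#N)[C:4](C)=[CH:5]1`

`C/[N:1]=[N+:9](\C)[N-:7]C(=O)CC#N.Cl[C:4]#[CH:5]>>C[N:1]1[N:9](C)[N:7](C(=O)CC#N)[C:4](Cl)=[CH:5]1`

The two reactions drawn here belong to one class: read from left to right, each is a 1,3-dipolar cycloaddition of an azimine to an alkyne.

The one change between the two drawings is the group on C4: a methyl group in the methyl member, a chlorine atom in the chloro member. The azimine is the same molecule in both, a chain of three nitrogens, N1, N9 and N7. N1 carries a methyl group and is double-bonded to N9, which carries another methyl group and the formal plus charge. N7 carries the formal minus charge and a cyanoacetyl group. The partner is a terminal alkyne: propyne in the methyl member, chloroacetylene in the chloro member. C5 is the end carbon with its hydrogen, and C4 is the inner alkyne carbon. In both reactions two bonds form, N1-C5 and N7-C4, and no bond breaks as drawn. N1-N9 drops to a single bond, and C5-C4 goes from triple to double. The changed group therefore sits directly on an atom that takes a new bond. Each product is a neutral five-membered ring of three nitrogens and two carbons, with methyl groups on N1 and N9, the cyanoacetyl group on N7 and a hydrogen on C5.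

Which barrier is the lower is said only for gaps over 1.0 kcal/mol; no structure is optimised anew for the other kind of energy: geometries and harmonic frequencies are those of B3LYP-D3(BJ)/def2-SVP; all barriers here come from one level, B3LYP-D3(BJ)/def2-SVP, in the gas phase; a barrier means, for both members, the height above the separated molecules; 298.15 K and 1 atm, ideal gas, are the conditions of the free energies; at the saddle point the two molecules move as one: of two molecules' translation and rotation only one molecule's is left, and the free energy counts that loss where the electronic energy does not.

For the methyl member the barrier in electronic energy is 5.8 kcal/mol, for the chloro member it is 8.1 kcal/mol, a gap of 2.3 kcal/mol with the methyl member as the lower.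

In free energy one finds a barrier of 18.7 kcal/mol for the methyl member and of 19.9 kcal/mol for the chloro member: the methyl member has the lower one, by 1.2 kcal/mol.

The barriers move by +12.9 kcal/mol for the methyl member and by +11.8 kcal/mol for the chloro member between electronic energy and free energy; the chloro member's barrier less the methyl member's makes a gap of +2.3 kcal/mol before the change and of +1.2 kcal/mol after, a move of 1.1 kcal/mol.

Taking the counted pairs of the class together, 532 pairs of 359 reactions, 13.1 kcal/mol is the median size of a barrier's move and 0.5 kcal/mol that of a gap's; eight of ten gaps move by 1.0 kcal/mol or less; counted over the 355 pairs whose gap is called in electronic energy: the same order in free energy in 315, the other order in 1, too close to call in 39; this pair is among those counted.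

If a further pair of this class is in question, the gap in free energy is usually found within 1.0 kcal/mol of the gap in electronic energy; a single barrier is another matter: its median move, 13.1 kcal/mol, is at least twice the gap's, 0.5 kcal/mol; none of these numbers says how accurate the harmonic treatment is.

For this pair the gap's move is 1.1 kcal/mol: beyond the 1.0 kcal/mol of eight in ten; the order of the two holds, with the methyl member the lower in electronic energy as in free energy.

How often such an estimate holds was counted on some computed cases of the class; for further cases it may hold less often.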